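Start with the ring of six reacting atoms at the saddle point, and read them off the reaction as drawn: `Cl[C:5]1=[CH:6]C[CH:9]=[CH:4]1.C/[N:3]=[CH:1]/c1ccccc1Cl>>C[N:3]1[C@H:6]2C[C@H:9]([CH:4]=[C:5]2Cl)[C@@H:1]1c1ccccc1Cl`. Walk round that ring and you meet C9, C4, C5, C6, N3 and C1. As drawn, from left to right, this step is a hetero-Diels-Alder reaction of a diene with a heterodienophile.

What can you see from the structures alone? The five-membered ring carries chlorine on C5, and a methylene group links C6 to C9. C1 carries the chlorophenyl ring, and N3 carries a methyl group. Which bonds must form? Two of them: C9-C1 and C6-N3. And the rest of the ring? C4-C5 rises to a double bond. C9-C4 drops to a single bond, C5-C6 drops to a single bond and C1-N3 drops to a single bond. You end with the two partners joined at both ends, and the saddle point between the two sides is the endo one.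

Now to the calculation. The saddle point and the minima on both sides were optimised at B3LYP-D3(BJ)/def2-SVP, and every other level you meet here is a single point on those geometries. That leaves you two open questions. What does a new level do to the barrier of this one saddle point? And how high is that barrier at each level?

The level is B3LYP-D3(BJ)/def2-SVP in the gas phase, the energies are given in electronic energy and a barrier is counted from the separated molecules, unless something else is named. Take the shifts before the barriers, starting with the level that keeps the basis set. Set against B3LYP-D3(BJ)/def2-SVP, B3LYP/def2-SVP//B3LYP-D3(BJ)/def2-SVP raises the barrier, counted from the separated molecules, by 13.9 kcal/mol; both barriers are in electronic energy in the gas phase. Now turn to the level with another basis set. Set against B3LYP-D3(BJ)/def2-SVP, B3LYP-D3(BJ)/6-31G(d)//B3LYP-D3(BJ)/def2-SVP moves the barrier, counted from the separated molecules, by 0.7 kcal/mol: the two values count as about the same; both barriers are in electronic energy in the gas phase.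

So what are the barriers themselves? Level after level on the same structures (the saddle point and the minima on both sides, from B3LYP-D3(BJ)/def2-SVP), the barrier in electronic energy above the separated molecules in the gas phase reads 17.8 kcal/mol at B3LYP-D3(BJ)/def2-SVP, 31.7 kcal/mol at B3LYP/def2-SVP and 18.5 kcal/mol at B3LYP-D3(BJ)/6-31G(d).

What about the two ends of the step, with each side relaxed on its own? Keep the levels in the same order. For the step as a whole, the calculation has a reaction energy of -16.0 kcal/mol between the separate, relaxed molecules of the two sides, in electronic energy at B3LYP-D3(BJ)/def2-SVP in the gas phase. Beside it stands a reaction energy of -3.9 kcal/mol between the separate, relaxed molecules of the two sides, in electronic energy at B3LYP/def2-SVP//B3LYP-D3(BJ)/def2-SVP in the gas phase. Then comes a reaction energy of -14.7 kcal/mol between the separate, relaxed molecules of the two sides, in electronic energy at B3LYP-D3(BJ)/6-31G(d)//B3LYP-D3(BJ)/def2-SVP in the gas phase.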